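On seeing `CC[C@@:1]1(C=O)[CH2:4][C:3](=O)[O:6]1>>CC[C:1](C=O)=[CH2:4].O=[C:3]=[O:6]`, the forecaster thought of a four-membered ring that would fall apart. As drawn, from left to right, this step is a loss of carbon dioxide from a beta-lactone ([2+2] cycloreversion to an alkene). Four atoms make up the drawn lactone ring. C1 carries the ethyl group and the formyl group and is bonded to O6 and to the methylene carbon C4. C3 is the carbonyl carbon of the ring, bonded to C4 and O6. Two ring bonds break: C4-C3 and C1-O6. The bond between C4 and C1 rises to a double bond, and O6-C3 rises to a double bond in the carbon dioxide. The structures leave two things open: how high the climb is, and how the work is shared between the two breaking bonds.

The forecaster reasoned that C1-O6 would loosen further than C4-C3 because charge could be parked on O6. It reasoned that the transition state would carry partial positive charge on C1 and partial negative charge on the departing carbon dioxide unit. The ethyl group was thought to ease that positive charge and to lower the barrier. The forecaster argued that the formyl group would on its own raise the barrier, and that conjugation with the developing pi bond between C1 and C4 would partly offset that penalty. The forecaster expected the loss of so stable a molecule to make the step strongly downhill, and it reasoned that this would pull the saddle point toward the middle. The forecaster concluded that the transition state would be central, with the carbon-oxygen distance stretched further than the carbon-carbon distance. It guessed a figure for the barrier and for each of the two distances.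

Each of those commitments now needs its own test, and the height of the climb comes up for testing before the rest. The level is ωB97M-V/def2-TZVP//B3LYP-D3(BJ)/def2-SVP in the gas phase and the energies are given in free energy (harmonic, 1 M), unless something else is named; a barrier is counted from the minimum at the reactant end of the path. The calculation gives a barrier of 37.9 kcal/mol in free energy (harmonic, 1 M) above the minimum at the reactant end of the path at ωB97M-V/def2-TZVP//B3LYP-D3(BJ)/def2-SVP in the gas phase. The blind forecast of 37.0 kcal/mol for the barrier in free energy (harmonic, 1 M) above the minimum at the reactant end of the path at ωB97M-V/def2-TZVP//B3LYP-D3(BJ)/def2-SVP in the gas phase lies 0.9 kcal/mol under the calculated value and counts as a hit. The step as a whole carries a -17.9 kcal/mol reaction energy in free energy (harmonic, 1 M) between the minima at the two ends of the path at ωB97M-V/def2-TZVP//B3LYP-D3(BJ)/def2-SVP in the gas phase.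

What has happened to the ring at the top of that climb? Start with the carbon-carbon bond. C4-C3 begins with a C4-C3 distance of 1.53 Å at the reactant end of the path and reaches a C4-C3 distance of 1.77 Å at the transition state. The forecast of 1.95 Å for C4-C3 is 0.18 Å longer than the calculated value. The carbon-oxygen bond is the next thing to check. C1-O6 begins with a C1-O6 distance of 1.48 Å at the reactant end of the path and reaches a C1-O6 distance of 2.18 Å at the transition state. The forecast of 2.15 Å for C1-O6 is 0.03 Å shorter than the calculated value and counts as a hit.

Distances alone do not say how much of each bond is left, so what do the bond orders say? The charges are IAO charges and the bond orders are of Wiberg's kind, in the IAO basis, at B3LYP-D3(BJ)/def2-SVP. The two breaking bonds stand at a C4-C3 bond order of 0.58 at the transition state and a C1-O6 bond order of 0.16. The two remaining changing bonds stand at a C4-C1 bond order of 1.26 and an O6-C3 bond order of 1.46. Does anything rest between the two ends of the path? The path has a single stage. How evenly do the two breaking bonds move? The calculation assigns them a synchronicity of 0.65 at the transition state. How far has each of them come? C4-C3 has covered 39% of the way to its product bond order at the transition state, and C1-O6 has covered 82% of the way to its product bond order. On average the two breaking bonds stand at 61% of their change in bond order. Where, then, does the saddle point stand on the path? The blind forecast that the transition state would be central does not hold: the saddle point is late.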